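Groups at the reacting atoms first, read straight off the drawing of the step: `COC(=O)Oc1ccc(/[N:6]=[CH:9]/[C:7](C)=[N+:8]=[N-:3])cc1>>COC(=O)Oc1ccc(-[n:6]2[cH:9][c:7](C)[n:8][n:3]2)cc1`. As drawn, from left to right, this step is a ring closure of an alpha-diazoimine to a 1,2,3-triazole.

N6 is the imine nitrogen, and it carries an aryl group: a benzene ring with a methyl carbonate group at the para position. Its double bond goes to C9, which bears one hydrogen. C9 is joined by a single bond to C7, the diazo carbon, and C7 bears a methyl group. C7 is double-bonded to N8, and N8 is double-bonded to the terminal nitrogen N3, with a formal plus charge on N8 and a formal minus charge on N3. N6 and N3 are the two ends of this open chain of five atoms.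

The new bond is N6-N3, and it closes the chain on itself. The product ring has five members, three nitrogens and two carbons. In the product N6 is bonded to the aryl carbon, to C9 and to N3, and N3 stands between N6 and N8. In a Kekulé drawing of the triazole, N6-C9 and C7-N8 drop to single bonds and C9-C7 rises to a double bond. The product is drawn neutral, with no formal charge on N8 or N3.

A solvent model enters by single points alone, on the geometries optimised in the gas phase; barriers are told in electronic energy, at B3LYP-D3(BJ)/def2-SVP; as its zero a barrier has the minimum at the reactant end of the path. The barrier of this step is 6.7 kcal/mol in the gas phase, 7.2 kcal/mol in a conductor-like polarizable continuum model of acetonitrile; that makes a shift of +0.5 kcal/mol. Across the 39 steps counted in this class, the median shift of the barrier is +0.8 kcal/mol; eight of ten lie between +0.7 kcal/mol and +1.0 kcal/mol; this step is one of the counted; it lies below that span. Turning to a further step of this class, to get the barrier in the conductor-like model of acetonitrile, add 0.8 kcal/mol to the one in the gas phase, the margin being 0.2 kcal/mol, the farthest that the span runs from its median; the margin takes up the spread of the shift: how near a continuum model comes to a real solvent is another matter. Taking this step as the case, 6.7 kcal/mol plus 0.8 kcal/mol is 7.5 kcal/mol, and the calculation in the conductor-like model of acetonitrile has 7.2 kcal/mol, and that leaves 0.3 kcal/mol, outside the margin; with nothing added the gap would be 0.5 kcal/mol.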